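Start with the frontier orbitals, and for that I need names: partner A is `[S-:2][N+:8]#[C:7]c1ccccc1`, which bears S2, C7 and N8, and partner B is `C[C:3]#[C:5]C(C)C`, which bears C3 and C5. Partner A has the HOMO of partner A at -5.7 eV at B3LYP-D3(BJ)/def2-SVP and the LUMO of partner A at -1.9 eV at B3LYP-D3(BJ)/def2-SVP. Partner B has the HOMO of partner B at -6.8 eV at B3LYP-D3(BJ)/def2-SVP and the LUMO of partner B at 1.2 eV at B3LYP-D3(BJ)/def2-SVP. Which pairing of a filled orbital with an empty one is the closer? The gap from the HOMO of partner A to the LUMO of partner B at B3LYP-D3(BJ)/def2-SVP, 7.0 eV, is larger than the gap from the HOMO of partner B to the LUMO of partner A at B3LYP-D3(BJ)/def2-SVP, 4.8 eV.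

Now the step as drawn: `c1ccc([C:7]#[N+:8][S-:2])cc1.CC(C)[C:5]#[C:3]C>>CC(C)[c:5]1[s:2][n:8][c:7](-c2ccccc2)[c:3]1C`. As drawn, from left to right, this step is a 1,3-dipolar cycloaddition of a nitrile sulfide to an alkyne.

Reading the drawing: C7 carries the phenyl ring and is triply bonded to N8, and N8 is bonded to S2. N8 bears the formal positive charge and S2 the formal negative one. In the other molecule C3 and C5 share a triple bond. C3 carries a methyl group and C5 an isopropyl group. Two new bonds have to form, C7-C3 and S2-C5, and every pair of atoms bonded in the partners stays bonded in the product. The product holds a five-membered ring.

Open questions for the saddle point: how long are the new bonds there, has one come further than the other, and where on the path does it lie? Which partner gives electrons, and what does bending each one cost?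

Before any bond talk, a convention: by bond order is meant the Wiberg bond order in the IAO basis, by charge the IAO charge, at B3LYP-D3(BJ)/def2-SVP. The optimised saddle point has C7-C3 at 2.32 Å and S2-C5 at 2.71 Å at the transition state. For scale, compare C7-C3 measuring 1.45 Å at the product end of the path and S2-C5 measuring 1.73 Å. Bond orders say how far each has come. The bond order of C7-C3 at the transition state, 0.23, and that of S2-C5, 0.23, are about the same. At the transition state, S2-C5 and C7-C3 are about equally far along. The two old multiple bonds stand at a bond order of 2.17 for C7-N8 at the transition state and a bond order of 2.53 for C3-C5. The two forming bonds have made 19% of their change in bond order on average, and the saddle point is early. The path runs in one stage.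

What moves across the saddle? The structure has a single imaginary frequency of 366i cm-1. Of the stretching of the two forming bonds in the imaginary mode, C7-C3 makes up 79%.

Next, electrons: how much charge has passed between the partners at this point? Partner A carries a net charge of 0.02 e on partner A at the transition state and partner B carries a net charge of -0.02 e on partner B at the transition state.

Now the height, with the convention stated once: energies are given in electronic energy at ωB97M-V/def2-TZVP//B3LYP-D3(BJ)/def2-SVP in the gas phase and a barrier is counted from the complex of the two partners, unless something else is named. The step has a barrier that comes to 21.1 kcal/mol in electronic energy above the complex of the two partners at ωB97M-V/def2-TZVP//B3LYP-D3(BJ)/def2-SVP in the gas phase.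

What does the bending cost, and what comes back once the partners interact? The 15.2 kcal/mol of electronic energy to distort partner A, the 12.0 kcal/mol of electronic energy to distort partner B and the electronic interaction energy of -17.0 kcal/mol between them add up to the barrier of 10.2 kcal/mol in electronic energy above the separated molecules at B3LYP-D3(BJ)/def2-SVP in the gas phase.

Where does the step end? The path closes with a reaction energy of -74.3 kcal/mol in electronic energy between the minima at the two ends of the path at ωB97M-V/def2-TZVP//B3LYP-D3(BJ)/def2-SVP in the gas phase.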